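What the forecaster could see was the drawing of the step, the list of bonds that change and the level of the calculation to come. What it could not see was any number from that calculation. The step as drawn runs `C[C:9](=[O:4])[C@H:1](c1cccnc1)[SiH:7](C)C>>C/[C:9]([O:4][SiH:7](C)C)=[CH:1]\c1cccnc1`. The step drawn here, read from left to right, is a 1,3-shift of a silyl group from carbon to oxygen.

The left side is a ketone: C9 carries a methyl group and a double bond to O4. Next to it, C1 carries a hydrogen, a pyridyl ring and the silicon atom Si7, and Si7 in turn bears two methyl groups and a hydrogen. On the right side, Si7 is bonded to O4, and C1 and C9 are joined by a double bond. Si7-O4 forms and Si7-C1 breaks in the same step. C1-C9 rises to a double bond, and C9-O4 drops to a single bond. The pyridyl ring, the two methyl groups on silicon, the hydrogen on silicon and the methyl group on C9 appear on both sides as drawn. A chemist looking at this drawing would ask three things: how high the climb is, how long the two bonds at silicon are at the top, and how far along the path the top sits.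

The forecaster pictured a ring through Si7, C1, C9 and O4 at the transition state. It reasoned that silicon would hold O4 and C1 at once there, but mistakenly had the oxygen coming in and the carbon going out on opposite sides, when so small a ring keeps both on the same side of silicon. The hydrogen on Si7 should make silicon readier to take on that extra partner. The pyridyl ring on C1 should spread the negative charge that would gather on that carbon as the old bond stretched. The forecaster expected the ring through silicon to stay costly even with that help. The barrier was expected to reflect that price. Si7-C1 was expected to be clearly stretched at the transition state. Si7-O4 was expected to stand close to a normal single bond at that point. The forecaster reasoned that the strong new bond to oxygen would make the step run downhill. It concluded that the transition state would sit near the middle of the path.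

Now to the calculation. The optimised structure at the top has a single imaginary frequency of 368i cm-1. The path has a single stage.

How high is the climb? Unless something else is named, an energy here is a free energy (low modes after Grimme, 1 atm) at ωB97M-V/def2-TZVP on geometries from B3LYP-D3(BJ)/def2-SVP in the gas phase, and a barrier is counted from the reactant at its lowest located minimum. The step has a barrier in free energy (low modes after Grimme, 1 atm) above the reactant at its lowest located minimum at ωB97M-V/def2-TZVP//B3LYP-D3(BJ)/def2-SVP in the gas phase that comes to 26.4 kcal/mol. The blind forecast of 27.0 kcal/mol for the barrier in free energy (low modes after Grimme, 1 atm) above the reactant at its lowest located minimum at ωB97M-V/def2-TZVP//B3LYP-D3(BJ)/def2-SVP in the gas phase lies 0.6 kcal/mol over the calculated value and counts as a hit. The balance of the step as a whole is a reaction energy of -9.1 kcal/mol in free energy (low modes after Grimme, 1 atm) between the separate, relaxed molecules of the two sides at ωB97M-V/def2-TZVP//B3LYP-D3(BJ)/def2-SVP in the gas phase.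

What about the bond that is lost? The story starts with Si7-C1 measuring 1.94 Å at the reactant end of the path. Next comes Si7-C1 measuring 2.26 Å at the transition state. The forecast of 2.30 Å for Si7-C1 is 0.04 Å longer than the calculated value and counts as a hit.

The partner bond is the one to oxygen, with Si7-O4 measuring 1.99 Å. The forecast of 1.95 Å for Si7-O4 is 0.04 Å shorter than the calculated value and counts as a hit. The path ends with Si7-O4 measuring 1.70 Å at the product end of the path.

How far have the bonds come at the top? The bond orders are of Wiberg's kind, in the IAO basis and the charges are IAO charges, at B3LYP-D3(BJ)/def2-SVP. The two bonds at silicon stand at a bond order of 0.41 for Si7-O4 at the transition state and a bond order of 0.38 for Si7-C1. Along the carbon and oxygen backbone come a bond order of 1.44 for C9-O4 and a bond order of 1.27 for C1-C9. Si7-O4 has made 53% of its change in bond order, and Si7-C1 has made 52% of its change in bond order. Though its forecast length was a hit, Si7-O4 is less fully formed at the top than the nearly normal single bond that the forecaster described. In the motion across the top, Si7-O4 makes up 42% of the stretching of the two forming and breaking bonds in the imaginary mode, and Si7-C1 makes up 58% of the stretching of the two forming and breaking bonds in the imaginary mode. On average the two forming and breaking bonds stand at 52% of their change in bond order at the transition state, with a synchronicity of 0.99 at the transition state. The blind forecast that the transition state would be central holds: the transition state is central.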